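`C[C:7](C)=[N+:2]=[N-:1].C[C:5](C)=[CH2:6]>>C[C:7]1(C)[N:2]=[N:1][CH2:6][C:5]1(C)C`

`C[C:7](C)=[N+:2]=[N-:1].CS(=O)(=O)[C:5](C)=[CH2:6]>>CS(=O)(=O)[C@:5]1(C)[C:7](C)(C)[N:2]=[N:1][CH2:6]1`

Read from left to right, both reactions drawn here are of one class: each is a 1,3-dipolar cycloaddition of a diazo compound to an alkene.

The methyl member and the methylsulfonyl member share one diazo compound: a chain of C7, N2 and N1, with two methyl groups on C7, a formal positive charge on N2 and a formal negative charge on N1. Its partner in each reaction is an alkene with a double bond C5-C6, in which C6 is a methylene end and C5 carries one methyl group. In each reaction two bonds form, C7-C5 and N1-C6, and no pair of bonded atoms comes apart. C7-N2 drops to a single bond, and C5-C6 drops to a single bond. The one group that is changed stands on C5, a reacting atom that gains a bond. The methyl member has a second methyl group there; the methylsulfonyl member has a methylsulfonyl group, attached through sulfur, which also holds two oxygens and a methyl group. Each product is a ring of five atoms, C7, N2, N1, C6 and C5, with a double bond between N2 and N1. In the methyl member's product C5 carries two methyl groups. In the methylsulfonyl member's product C5 carries a methyl group and the methylsulfonyl group, and it is drawn as a stereocentre with one configuration.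

Both members' barriers are counted from the separated molecules; the geometries come from B3LYP-D3(BJ)/def2-SVP for both levels; the kind of energy and the medium stay the same throughout: electronic energy, in the gas phase; which barrier is the lower is said only for gaps over 1.0 kcal/mol.

The methyl member's barrier stands at 19.3 kcal/mol and the methylsulfonyl member's at 8.1 kcal/mol at M06-2X/def2-TZVP; the methylsulfonyl member's is the lower by 11.2 kcal/mol.

At ωB97M-V/def2-TZVP the barrier is 18.0 kcal/mol for the methyl member and 7.0 kcal/mol for the methylsulfonyl member: the methylsulfonyl member has the lower barrier, by 11.0 kcal/mol.

From M06-2X/def2-TZVP to ωB97M-V/def2-TZVP the methyl member's barrier moves by -1.3 kcal/mol and the methylsulfonyl member's by -1.1 kcal/mol: the gap (the methylsulfonyl member's barrier less the methyl member's) goes from -11.2 kcal/mol to -11.0 kcal/mol and so moves by 0.2 kcal/mol.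

For the 131 pairs counted in this class, which 148 reactions make up, a single barrier moves by a median of 1.2 kcal/mol, the gap of a pair by a median of 0.3 kcal/mol, signs left aside; eight of ten gaps stay within 0.6 kcal/mol; the order that is called at M06-2X/def2-TZVP, in 109 pairs, stands at ωB97M-V/def2-TZVP in 108, is turned round in none and is too close to call in 1; the count takes in this pair too.

Should a further pair of this class come up, carry the gap over from M06-2X/def2-TZVP to ωB97M-V/def2-TZVP unchanged and allow 0.6 kcal/mol, which covers eight cases of ten; the barriers themselves move at least twice as far: 1.2 kcal/mol in the median against 0.3 kcal/mol; none of these numbers says how accurate either level is.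

The gap of this pair moves by 0.2 kcal/mol, which lies within the 0.6 kcal/mol that covers eight cases of ten; and the order stands: the lower barrier is the methylsulfonyl member's at M06-2X/def2-TZVP and at ωB97M-V/def2-TZVP.

How often such an estimate holds was counted on some computed cases of the class; for further cases it may hold less often.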